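I start from the drawing: `N#CC[C@@H:5]1[CH:1]=[CH:8][S:3]1>>N#CC/[CH:5]=[CH:1]/[CH:8]=[S:3]`. The forecaster reasoned that this step should need one concerted reorganisation of electrons and nothing more. The step drawn here, read from left to right, is a four-electron ring opening of a 2H-thiete.

I read the atoms one by one. The ring has four members: S3, C5, C1 and C8. C5 is the saturated ring carbon and carries the cyanomethyl group. C1 and C8 share the ring double bond. S3 sits between C5 and C8. S3-C5 breaks. C1-C5 rises to a double bond. S3-C8 rises to a double bond. C8-C1 drops to a single bond. No two atoms that were apart become bonded. The ring opens into a chain that ends in a carbon-sulfur double bond.

I follow the forecaster through the height of the climb. The forecaster reasoned that the cyanomethyl group on C5 would stay outside the developing pi system. It judged that the influence of this group on the barrier would be small. The forecaster argued that the four-membered ring should be one of the two main factors. It thought that the weakness of a carbon-sulfur single bond beside a carbon-carbon one would be the other. It expected the opening to be considerably easier than that of an all-carbon ring. The forecaster reasoned that the new carbon-sulfur double bond would bring only a weak pi bond. It concluded that the driving force should be moderate. The forecaster concluded that the barrier should come to one definite figure. It expected S3-C5 at the saddle point to be stretched past its normal length and still partly bonded. The forecaster reasoned that the new double bonds should be partly developed there. It concluded that the transition state should stand midway along the path.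

Now I turn to the calculation. I take the shape of the path, then the energies, then the geometry. I commit to that order.

The path has a single stage. I note a single imaginary frequency of 466i cm-1. I fix the convention for the energies: the level is ωB97M-V/def2-TZVP//B3LYP-D3(BJ)/def2-SVP in the gas phase and the energies are given in electronic energy with zero-point energy, unless something else is named; a barrier is counted from the minimum at the reactant end of the path.

Where do the two ends of the path stand against each other? I compare them and get a -2.9 kcal/mol reaction energy in electronic energy with zero-point energy between the minima at the two ends of the path at ωB97M-V/def2-TZVP//B3LYP-D3(BJ)/def2-SVP in the gas phase.

Does the surrounding medium touch the climb? I take the weaker medium to begin with. Going from the gas phase to a conductor-like polarizable continuum model of toluene at B3LYP-D3(BJ)/def2-SVP, in electronic energy, moves the barrier, counted from the reactant at its lowest located minimum, by 0.8 kcal/mol, which counts as about the same. The other medium comes in two models. Going from the gas phase to a conductor-like polarizable continuum model of acetonitrile at B3LYP-D3(BJ)/def2-SVP, in electronic energy, lowers the barrier, counted from the reactant at its lowest located minimum, by 1.7 kcal/mol. Going from the gas phase to the SMD (solvation model based on density) continuum model of acetonitrile at B3LYP-D3(BJ)/def2-SVP, in electronic energy, lowers the barrier, counted from the reactant at its lowest located minimum, by 2.1 kcal/mol.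

How high is the climb itself, and what does the method do to it? I read across five methods. The barrier in electronic energy with zero-point energy above the minimum at the reactant end of the path in the gas phase, always with the saddle point and the minima on both sides as optimised at B3LYP-D3(BJ)/def2-SVP, comes to 21.1 kcal/mol at B3LYP-D3(BJ)/def2-SVP, 20.6 kcal/mol at B3LYP-D3(BJ)/6-31G(d), 26.7 kcal/mol at M06-2X/def2-TZVP, 26.1 kcal/mol at ωB97X-D/def2-SVP and 26.5 kcal/mol at ωB97M-V/def2-TZVP. The blind forecast of 27.0 kcal/mol for the barrier in electronic energy with zero-point energy above the minimum at the reactant end of the path at ωB97M-V/def2-TZVP//B3LYP-D3(BJ)/def2-SVP in the gas phase came out 0.5 kcal/mol too high, which counts as a hit.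

Now the breaking bond. The optimised structures have S3-C5 at 1.88 Å at the reactant end of the path and S3-C5 at 2.44 Å at the transition state. The forecast of 2.30 Å for S3-C5 came out 0.14 Å too short, which counts as a hit.

I need one more convention for the electrons: charges are IAO charges and bond orders are Wiberg bond orders in the IAO basis, at B3LYP-D3(BJ)/def2-SVP. Which atoms do I watch for charge? I watch S3 and C5, the two ends of the breaking bond. The calculation has S3 with a charge of 0.11 e at the reactant end of the path and S3 with a charge of -0.05 e at the transition state. The partner atom comes with C5 with a charge of -0.13 e at the reactant end of the path and C5 with a charge of -0.03 e at the transition state.

How far has each bond come? The two bonds to sulfur stand at an S3-C5 bond order of 0.60 and an S3-C8 bond order of 1.39. The two carbon-carbon bonds of the chain stand at a C1-C5 bond order of 1.30 and a C8-C1 bond order of 1.57. S3-C5 stands at 45% of its change in bond order. Where on the path does the saddle point sit? The blind forecast that the transition state would be central holds: the saddle point is central.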